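`O=C=N[C:1](=O)[C:8]#[N:4]`

In a ring of three atoms, C1, C8 and N4, the bonds of this step change at the saddle point. The step as drawn is `O=C=N[C:1](=O)[C:8]#[N:4]>>O=C=N[C:1](=O)[N+:4]#[C-:8]`. The class of this step gathers steps that start from one molecule, drawn from two public data sets and recomputed at one level, in each of which, as here, a carbon-nitrogen bond forms and a carbon-carbon bond breaks. For the class it counts which bonds change and which of them share an atom, nothing else in the molecule; no member has more than 10 non-hydrogen atoms.

What is the starting molecule? It is an open chain of seven atoms, three carbons, two nitrogens and two oxygens, with no hydrogen anywhere. At its centre stands the carbonyl carbon C1, which has three neighbours: its doubly bonded oxygen, the nitrogen of an isocyanate group, and C8 of a cyano group. C8 is held to C1 by a single bond and to N4 by a triple bond. N4 is the end of the chain and has C8 as its one neighbour.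

Which bonds change between these atoms? C1-N4 forms and C1-C8 breaks, and these two bonds share the atom C1.

What is new in the product? The new single bond joins C1 to N4, and the carbonyl carbon now carries two nitrogens. N4 now bears C1 as well as its triple bond to C8, and with them a positive formal charge. C8 is now the end of the chain, bound to N4 alone, and bears a negative formal charge.

Both barriers count from the minimum at the reactant end of the path, at B3LYP-D3(BJ)/def2-SVP, with geometries and harmonic frequencies of that level, as an ideal gas at 298.15 K and 1 atm; in this class one molecule passes through the saddle point. The Gibbs free energy of activation is the electronic barrier plus the changes in zero-point energy and thermal enthalpy, plus the entropy term, which is minus the temperature times the change in entropy. The electronic barrier of this step, 48.2 kcal/mol, becomes 46.8 kcal/mol in free energy: the correction amounts to -1.4 kcal/mol. 250 of this class's steps give a median correction of -2.0 kcal/mol; their middle four fifths span -3.3 kcal/mol to -1.3 kcal/mol; the step told here lies inside that range. An estimate for a further step of the class: its electronic barrier with 2.0 kcal/mol taken off, give or take 1.3 kcal/mol; at least four counted steps in five bear that out. Tried on this step: 48.2 kcal/mol with 2.0 kcal/mol taken off comes to 46.2 kcal/mol; the calculation gives 46.8 kcal/mol: 0.6 kcal/mol off, inside the margin.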